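Bonds to track in `C[C:4]1=[C:10](C=O)[C@@:8]2(Cl)[C:11](=O)[O:7][C@@H:2]1[CH:1]=[CH:6]2>>O=[C:11]=[O:7].C[c:4]1[cH:2][cH:1][cH:6][c:8](Cl)[c:10]1C=O`: C8-C11 and C2-O7 break. As drawn, from left to right, this step is a retro-Diels-Alder loss of carbon dioxide from the bicyclic adduct of a 2-pyrone and an alkyne.

The left side is one molecule, a bridged lactone with C8 and C2 as its bridgeheads. Three bridges run between them: C10 and C4, joined by a double bond; C6 and C1, also joined by a double bond; and the ester link of C11 and O7. C8 carries the chlorine atom and C2 carries a hydrogen. C10 bears the formyl group and C4 a methyl group. C11 is the lactone's carbonyl carbon, tied to C8 on one side and to O7 on the other.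

The right side holds two molecules. One is carbon dioxide, built from C11, O7 and the carbonyl oxygen; O7-C11 rises to a double bond. The other is a benzaldehyde whose ring atoms are C4, C2, C1, C6, C8 and C10, with the chlorine atom and the methyl group on the two ring positions beside the formyl group. No link appears between atoms that were apart: every ring bond of the benzene already stands in the adduct. C8-C6, C8-C10, C1-C2 and C2-C4, single on the left, gain double-bond character.

The comparison is of electronic energies in the gas phase; the two levels differ in how the energy is computed, not in the structures: the geometries are those of B3LYP-D3(BJ)/def2-SVP; reaction energies are differences between the separate, relaxed molecules of the two sides. For this step the calculation gives a reaction energy of -49.5 kcal/mol at B3LYP-D3(BJ)/def2-SVP and of -45.9 kcal/mol at ωB97M-V/def2-TZVP: a shift of +3.6 kcal/mol. Among the 367 steps counted for this class, the median shift is +3.6 kcal/mol and eight of ten fall between +3.0 kcal/mol and +4.4 kcal/mol; this step is among those counted and lies inside that span. For a further step of this class, the class's rule gives that step's reaction energy at ωB97M-V/def2-TZVP as the one at B3LYP-D3(BJ)/def2-SVP plus 3.6 kcal/mol, give or take 0.8 kcal/mol (how far that span reaches from its median); what the margin covers is the shift's spread among the counted steps, not the error of either level. Worked on this step, -49.5 kcal/mol plus 3.6 kcal/mol makes -45.9 kcal/mol: the value at ωB97M-V/def2-TZVP, to the tenth.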